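`Fc1c(F)c(F)c([C:8]([CH+][CH:9]=[CH2:1])=[CH2:2])c(F)c1F>>Fc1c(F)c(F)c([C:8]2=C[CH+:9][CH2:1][CH2:2]2)c(F)c1F`

`Br[C:8]([CH+][CH:9]=[CH2:1])=[CH2:2]>>Br[C:8]1=C[CH+:9][CH2:1][CH2:2]1`

One class holds both reactions shown: taken from left to right as drawn, either one is a 4 pi electrocyclic ring closure of a pentadienyl cation.

In both reactions the same five carbons take part: the methylene carbons C1 and C2, the carbons C8 and C9, and one unlabelled carbon between C8 and C9. On the left-hand side they form an open chain in the order C2, C8, unlabelled carbon, C9, C1, with a double bond at each end, C8-C2 and C1-C9, and the formal positive charge on the unlabelled carbon. On the right-hand side they form a five-membered ring. That ring holds one bond which the left-hand side lacks: C1-C2, a new bond between the two ends of the chain. C1-C9 drops to a single bond, and C8-C2 drops to a single bond. A double bond now joins C8 to the unlabelled carbon, and the formal positive charge stands on C9. The one group that is changed sits on C8: the pentafluorophenyl member carries a pentafluorophenyl group there, bound through one of its ring carbons, and the bromo member carries a bromine atom. On the left-hand side the group therefore stands on an atom whose bonds change, at one end of the double bond C8-C2. On the right-hand side it stands on the ring atom C8, next to C2, which is one end of the new bond C1-C2.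

Reactants and products keep their gas-phase structures, and the solvent model is applied to these in a single-point calculation; which member has the lower, that is the more negative, reaction energy is said only for differences above 1.0 kcal/mol; the level B3LYP-D3(BJ)/def2-SVP and electronic energy are common to the four reaction energies; both reaction energies are defined alike: the difference between the reactant and the product, each at its lowest located minimum, with the left-hand side subtracted.

The reaction energies in the gas phase are -34.4 kcal/mol (the pentafluorophenyl member) and -27.4 kcal/mol (the bromo member); the difference comes to 7.0 kcal/mol, and the lower value belongs to the pentafluorophenyl member.

For the reaction energy in a conductor-like polarizable continuum model of toluene the calculation returns -31.8 kcal/mol for the pentafluorophenyl member and -27.0 kcal/mol for the bromo member; the pentafluorophenyl member's reaction energy is the lower of the two, by 4.8 kcal/mol.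

Run the bromo member's reaction forwards and the pentafluorophenyl member's backwards, on paper: the energy of that exchange is the bromo member's reaction energy less the pentafluorophenyl member's.

The pentafluorophenyl member's reaction energy shifts by +2.6 kcal/mol between the gas phase and the conductor-like model of toluene; the bromo member's shifts by +0.4 kcal/mol; that takes the difference from +7.0 kcal/mol to +4.8 kcal/mol: a change of 2.2 kcal/mol.

From 33 reactions of this class 46 pairs were formed and counted: signs aside, the median is 2.6 kcal/mol for a reaction energy's shift and 1.1 kcal/mol for a difference's change, and 2.0 kcal/mol bounds the change in eight pairs out of ten; a lower member can be named in the gas phase in 44 pairs: in the conductor-like model of toluene the same member is lower in 43, the other in none, and the call is too close in 1; this pair was itself counted for the class.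

On a further pair from this class, take the difference in the conductor-like model of toluene to be its value in the gas phase: within 2.0 kcal/mol of that value eight times out of ten; in 43 of the 44 ranked pairs the lower member stays the same; for a single reaction energy the median shift is 2.6 kcal/mol: at least twice a difference's 1.1 kcal/mol; the accuracy of the continuum model is not what these counts test.

In this pair the difference changes by 2.2 kcal/mol, outside the rule's 2.0 kcal/mol; the ranking is the same both times: the pentafluorophenyl member lies lower in the gas phase and in the conductor-like model of toluene.

How often such an estimate holds was counted on some computed cases of the class; for further cases it may hold less often.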